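Two bonds have to be made in `O=[C:2]=[CH2:7].FC[C:6]#[CH:9]>>O=[C:2]1[CH2:7][C:6](CF)=[CH:9]1`: C7-C6 forms and C2-C9 forms. No bond is drawn as breaking. The double bond C7-C2 drops to a single bond, and C9-C6, a triple bond on the left, stands as a double bond on the right. The fluoromethyl group stays on C6, and the oxygen stays on C2. The product holds a four-membered ring. As drawn, from left to right, this step is a [2+2] cycloaddition of a ketene with an alkyne to a cyclobutenone.

How high is the saddle point of this step? Which number can carry the name of barrier, when both the kind of energy and the starting point of the count are open to choice? And where does the step end? Every barrier discussed below belongs to one and the same saddle point; the choices concern only how it is counted.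

For what comes next, barriers are counted from the separated molecules; unless something else is named they are given in electronic energy, in the gas phase, at ωB97M-V/def2-TZVP//B3LYP-D3(BJ)/def2-SVP. The saddle point of this step carries a barrier in electronic energy above the separated molecules at ωB97M-V/def2-TZVP//B3LYP-D3(BJ)/def2-SVP in the gas phase that comes to 31.0 kcal/mol. That bare electronic quantity is where the ladder of energies starts. One rung on, the calculation arrives at a barrier in electronic energy with zero-point energy above the separated molecules at ωB97M-V/def2-TZVP//B3LYP-D3(BJ)/def2-SVP in the gas phase that comes to 32.7 kcal/mol. Next in line is a barrier in enthalpy above the separated molecules at ωB97M-V/def2-TZVP//B3LYP-D3(BJ)/def2-SVP in the gas phase that comes to 31.8 kcal/mol.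

The rung after that is the quantity that enters a rate constant, the difference in thermodynamic potential between the transition state and the chosen starting point at a stated temperature and standard state. For this saddle point the calculation yields a barrier in free energy (harmonic, 1 atm) above the separated molecules at ωB97M-V/def2-TZVP//B3LYP-D3(BJ)/def2-SVP in the gas phase that comes to 43.6 kcal/mol. A separate handling of the low modes brings a barrier in free energy (low modes after Grimme, 1 atm) above the separated molecules at ωB97M-V/def2-TZVP//B3LYP-D3(BJ)/def2-SVP in the gas phase that comes to 43.9 kcal/mol. The standard state is the remaining setting on this ladder. Changing it leads to a barrier in free energy (harmonic, 1 M) above the separated molecules at ωB97M-V/def2-TZVP//B3LYP-D3(BJ)/def2-SVP in the gas phase that comes to 41.7 kcal/mol, beside a barrier in free energy (low modes after Grimme, 1 M) above the separated molecules at ωB97M-V/def2-TZVP//B3LYP-D3(BJ)/def2-SVP in the gas phase that comes to 42.0 kcal/mol.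

Every count up to this point has begun at the separated molecules. The two partners also form a complex, a minimum at the reactant end of the path, and that minimum is a starting point of its own. Counted from there, the step shows a barrier in electronic energy above the complex of the two partners at ωB97M-V/def2-TZVP//B3LYP-D3(BJ)/def2-SVP in the gas phase that comes to 33.6 kcal/mol. The same starting point yields a barrier in free energy (harmonic, 1 atm) above the complex of the two partners at ωB97M-V/def2-TZVP//B3LYP-D3(BJ)/def2-SVP in the gas phase that comes to 38.0 kcal/mol. The low-mode treatment gives a barrier in free energy (low modes after Grimme, 1 atm) above the complex of the two partners at ωB97M-V/def2-TZVP//B3LYP-D3(BJ)/def2-SVP in the gas phase that comes to 36.6 kcal/mol. As for the distance between the two starting points, counted from the complex of the two partners the barrier in electronic energy at B3LYP-D3(BJ)/def2-SVP in the gas phase is 3.7 kcal/mol higher than counted from the separated molecules. One caution: in a basis of this size each partner borrows the other's basis functions once the two are close, which lowers the complex and the transition state by a few kcal/mol against the separated molecules (basis-set superposition).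

The path ends at the product with its closed ring. The step shows a -38.3 kcal/mol reaction energy in electronic energy between the minima at the two ends of the path at ωB97M-V/def2-TZVP//B3LYP-D3(BJ)/def2-SVP in the gas phase. The path shows a -40.6 kcal/mol reaction energy in electronic energy between the minima at the two ends of the path at B3LYP-D3(BJ)/def2-SVP in the gas phase.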